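`[H]/N=[C:5]1\[CH:6]=C[C:1](O)=[C:8]1N`

Bonds to track: C1-C6 forms and C5-C6 breaks. Those are the only two that are made or lost outright as drawn. The whole step with labels is `[H]/N=[C:5]1\[CH:6]=C[C:1](O)=[C:8]1N>>N=[C:5]=[C:8](N)[C:1]1(O)C=[CH:6]1`.

Reading the reactant `[H]/N=[C:5]1\[CH:6]=C[C:1](O)=[C:8]1N`: a five-membered carbon ring. C5 carries the imine nitrogen outside the ring, C8 carries the amino group, C1 carries the hydroxyl group. C6 is the ring carbon next to C5, and one further unlabelled carbon joins C6 to C1. In the product `N=[C:5]=[C:8](N)[C:1]1(O)C=[CH:6]1`, C6 has let go of C5 and is attached to C1. C1, C6 and that unlabelled carbon then make a three-membered ring, with the hydroxyl group still on C1. The rest hangs off C1 as a chain: C8 with its amino group, then C5, then the nitrogen. As drawn, C1-C8 drops to a single bond and C8-C5 rises to a double bond. C5 ends up with a double bond on each side.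

At the saddle point the reacting atoms C1, C6, C5 and C8 form a ring of four atoms. In effect C6 migrates from C5 across to C1.

Note on method: the saddle point and the minima on both sides were optimised at B3LYP-D3(BJ)/def2-SVP. The other levels are single points on those geometries. Convention for these notes: unless something else is named, an energy here is an electronic energy at B3LYP-D3(BJ)/def2-SVP in the gas phase, and a barrier is counted from the minimum at the reactant end of the path.

Questions to keep open. How much does the barrier move when the dispersion term is taken away? How much does it move on going to ωB97M-V/def2-TZVP? How high is the barrier itself at each level?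

Shifts come ahead of the absolute values. For the dispersion part, at B3LYP-D3(BJ)/def2-SVP, in electronic energy, the D3(BJ) dispersion term moves the barrier, counted from the minimum at the reactant end of the path, by 0.8 kcal/mol, which counts as about the same. For the other change of level, set against B3LYP-D3(BJ)/def2-SVP, ωB97M-V/def2-TZVP//B3LYP-D3(BJ)/def2-SVP raises the barrier, counted from the minimum at the reactant end of the path, by 1.3 kcal/mol, both in electronic energy in the gas phase.

Now the barriers, same order of levels. At the geometry's own level the calculation gives a barrier in electronic energy above the minimum at the reactant end of the path at B3LYP-D3(BJ)/def2-SVP in the gas phase that comes to 87.8 kcal/mol. Next stands a barrier in electronic energy above the minimum at the reactant end of the path at B3LYP/def2-SVP//B3LYP-D3(BJ)/def2-SVP in the gas phase that comes to 87.0 kcal/mol. The third entry is a barrier in electronic energy above the minimum at the reactant end of the path at ωB97M-V/def2-TZVP//B3LYP-D3(BJ)/def2-SVP in the gas phase that comes to 89.1 kcal/mol.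

Reaction energies, kept apart from the barriers. What separates the two end minima? The optimisation level yields a 66.6 kcal/mol reaction energy in electronic energy between the minima at the two ends of the path at B3LYP-D3(BJ)/def2-SVP in the gas phase. Then comes a 65.6 kcal/mol reaction energy in electronic energy between the minima at the two ends of the path at B3LYP/def2-SVP//B3LYP-D3(BJ)/def2-SVP in the gas phase. The remaining value is a 64.7 kcal/mol reaction energy in electronic energy between the minima at the two ends of the path at ωB97M-V/def2-TZVP//B3LYP-D3(BJ)/def2-SVP in the gas phase.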